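`C=C/[CH:1]=[N+:6](/C)[O-:4].C[C:2](C=O)=[CH2:7]`

In the nitrone, C1 carries a vinyl group and one hydrogen, and its neighbour N6 carries a methyl group and O4. In the alkene, C2 carries a methyl group and a formyl group, while C7 is a bare methylene end. The reaction as drawn is `C=C/[CH:1]=[N+:6](/C)[O-:4].C[C:2](C=O)=[CH2:7]>>C=C[C@H:1]1[N:6](C)[O:4][CH2:7][C@@:2]1(C)C=O`. The step drawn here, read from left to right, is a 1,3-dipolar cycloaddition of a nitrone to an alkene. The bonds C1-C2 and O4-C7 form, and C1-N6 and C2-C7 each drop to a single bond. The product holds a five-membered ring, and C2 ends up bonded to four carbons. The transition state considered here is exo, with the formyl group s-trans to the C2-C7 double bond.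

From the structures one would expect the partial loss of the vinyl group's conjugation to push the barrier up. The quaternary centre forming at C2 should add to that. The forecaster reasoned that turning two pi bonds into two sigma bonds would make the step strongly downhill. It expected lost conjugation on both partners and the quaternary centre to temper that gain.

For the energies of this step, unless something else is named, an energy here is an electronic energy at ωB97M-V/def2-TZVP on geometries from B3LYP-D3(BJ)/def2-SVP in the gas phase and a barrier is counted from the separated molecules. The calculation gives a barrier of 14.6 kcal/mol at ωB97M-V/def2-TZVP//B3LYP-D3(BJ)/def2-SVP in the gas phase, in electronic energy, above the separated molecules. On the height of this climb, the blind forecast of 15.0 kcal/mol for the barrier in electronic energy above the separated molecules at ωB97M-V/def2-TZVP//B3LYP-D3(BJ)/def2-SVP in the gas phase lies 0.4 kcal/mol over the calculated value and counts as a hit.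

This bare electronic value is the start of a series of kinds of energy. Zero-point energy is the energy that a molecule retains in its lowest vibrational state. With this term included, the step has a barrier of 15.9 kcal/mol at ωB97M-V/def2-TZVP//B3LYP-D3(BJ)/def2-SVP in the gas phase, in electronic energy with zero-point energy, above the separated molecules. Enthalpy comes next, with a barrier of 15.3 kcal/mol at ωB97M-V/def2-TZVP//B3LYP-D3(BJ)/def2-SVP in the gas phase, in enthalpy, above the separated molecules. Free energy brings a barrier of 29.1 kcal/mol at ωB97M-V/def2-TZVP//B3LYP-D3(BJ)/def2-SVP in the gas phase, in free energy (harmonic, 1 atm), above the separated molecules. With the treatment of low modes and the standard state both changed, the step has a barrier of 27.6 kcal/mol at ωB97M-V/def2-TZVP//B3LYP-D3(BJ)/def2-SVP in the gas phase, in free energy (low modes after Grimme, 1 M), above the separated molecules.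

The level of theory is the next thing to vary. Keeping the structures of the saddle point and of the minima on both sides as B3LYP-D3(BJ)/def2-SVP gave them, the barrier in electronic energy above the separated molecules in the gas phase is 10.7 kcal/mol at B3LYP-D3(BJ)/def2-SVP, 10.5 kcal/mol at B3LYP-D3(BJ)/6-31G(d), 15.0 kcal/mol at M06-2X/def2-TZVP, 11.9 kcal/mol at ωB97X-D/def2-SVP and 14.6 kcal/mol at ωB97M-V/def2-TZVP. Against the level of the geometries, in electronic energy in the gas phase, the change from B3LYP-D3(BJ)/def2-SVP to M06-2X/def2-TZVP//B3LYP-D3(BJ)/def2-SVP raises the barrier, counted from the separated molecules, by 4.3 kcal/mol.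

The path closes with a reaction energy of -15.2 kcal/mol at ωB97M-V/def2-TZVP//B3LYP-D3(BJ)/def2-SVP in the gas phase, in electronic energy, between the minima at the two ends of the path. The separated molecules give a reaction energy of -23.3 kcal/mol at ωB97M-V/def2-TZVP//B3LYP-D3(BJ)/def2-SVP in the gas phase, in electronic energy, between the separate, relaxed molecules of the two sides. The blind forecast of -27.0 kcal/mol for the reaction energy in electronic energy between the separate, relaxed molecules of the two sides at ωB97M-V/def2-TZVP//B3LYP-D3(BJ)/def2-SVP in the gas phase lies 3.7 kcal/mol under the calculated value.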